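Let us begin with what the forecaster could see and what it could not. It could see the two structures, the list of bonds that change, the level and the medium; it could see no number from the calculation. So we draw what it had. The step on the board is `C/[CH:2]=[N:7]/O.C[C:9](C)=[CH:8]O>>C[C:9]1(C)[N:7](O)[C@@H:2](C)[C@H:8]1O`. Partner A is `C[C:9](C)=[CH:8]O`, which bears C8 and C9, and partner B is `C/[CH:2]=[N:7]/O`, which bears C2 and N7. In partner A, C8 carries a hydroxyl group and C9 carries two methyl groups, and a double bond joins those two carbons. In partner B, C2 carries a methyl group and N7 carries a hydroxyl group, and a double bond joins those two atoms as well. Reading across the arrow, C8-C2 forms, C9-N7 forms, and C9-C8 and C2-N7 each drop to a single bond. The product is a four-membered ring of C9, N7, C2 and C8.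

How high should the barrier be? The forecaster reasoned that a concerted four-center addition would be orbitally disfavoured for a suprafacial approach on both partners. It thought the partners would have to twist out of their ideal geometry. It also argued that both pi bonds would have to be paid for before the new sigma bonds were well developed. The forecaster judged that the polarity of the two partners would ease that cost somewhat.

Which forming bond should be the shorter at the saddle point? The forecaster mistook C8 for the electron-rich end of partner A, which in this enol is C9, and reasoned that C2 would be the electrophilic end of partner B. It argued that the hydroxyl group on N7 would make that nitrogen a poor partner for early bond formation. On the forecaster's view of partner A, the two methyl groups on C9 should stabilise the charge built there. The forecaster concluded that C8-C2 would be the shorter of the two forming bonds and that C9-N7 would be noticeably longer.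

And where on the path should the saddle point sit? The forecaster argued that the pi bonds would have to be largely broken before the ring could close. It concluded that the transition state would be central.

Now the calculation takes over the board. Barriers are counted from the separated molecules; unless something else is named they are given in electronic energy, in the gas phase, at ωB97M-V/def2-TZVP//B3LYP-D3(BJ)/def2-SVP. The path has a single stage. On the geometries optimised at B3LYP-D3(BJ)/def2-SVP, the saddle point's and those of the minima on both sides, the barrier in electronic energy above the separated molecules in the gas phase comes to 69.9 kcal/mol at B3LYP-D3(BJ)/def2-SVP, 73.2 kcal/mol at M06-2X/def2-TZVP and 72.4 kcal/mol at ωB97M-V/def2-TZVP. The blind forecast of 37.0 kcal/mol for the barrier in electronic energy above the separated molecules at ωB97M-V/def2-TZVP//B3LYP-D3(BJ)/def2-SVP in the gas phase lies 35.4 kcal/mol under the calculated value.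

What goes into that climb? We ask what each partner pays to reach its transition-state shape. The electronic distortion energy of partner A at B3LYP-D3(BJ)/def2-SVP in the gas phase, 19.3 kcal/mol, and that of partner B, 20.0 kcal/mol, are about the same. Alongside these two entries stands an electronic interaction energy of 30.5 kcal/mol between the two distorted partners at the transition state at B3LYP-D3(BJ)/def2-SVP in the gas phase.

Next we turn to the frontier orbitals. On the board go the HOMO of partner A at -5.6 eV at B3LYP-D3(BJ)/def2-SVP and the LUMO of partner A at 1.1 eV at B3LYP-D3(BJ)/def2-SVP. Beside them we write the HOMO of partner B at -6.9 eV at B3LYP-D3(BJ)/def2-SVP and the LUMO of partner B at 0.1 eV at B3LYP-D3(BJ)/def2-SVP. The gap from the HOMO of partner A to the LUMO of partner B at B3LYP-D3(BJ)/def2-SVP, 5.8 eV, is smaller than the gap from the HOMO of partner B to the LUMO of partner A at B3LYP-D3(BJ)/def2-SVP, 8.0 eV.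

Now the geometry. At the transition state the reacting atoms form a ring of four atoms, and we take its two new contacts one at a time. The optimised saddle point has a C8-C2 distance of 2.04 Å at the transition state. The forecast of 2.05 Å for C8-C2 is 0.01 Å longer than the calculated value and counts as a hit. At the nitrogen end of the new ring we read a C9-N7 distance of 2.20 Å. The forecast of 2.40 Å for C9-N7 is 0.20 Å longer than the calculated value. For scale, we mark a C8-C2 distance of 1.55 Å at the product end of the path and a C9-N7 distance of 1.50 Å.

Lengths give us one view of the saddle point, and bond orders give us another. The bond orders are of Wiberg's kind, in the IAO basis, at B3LYP-D3(BJ)/def2-SVP. In these terms the saddle point has C8-C2 with a bond order of 0.39 at the transition state and C9-N7 with a bond order of 0.21. The other two bonds of the ring stand at C9-C8 with a bond order of 1.15 and C2-N7 with a bond order of 1.19. How far have the new bonds come? C8-C2 has covered 41% of the way to its product bond order, and C9-N7 has covered 22% of the way to its product bond order. The two forming bonds have made 31% of their change in bond order on average. The blind forecast that the transition state would be central does not hold: the transition state is early.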